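The question: for `Br[C:1]#[N+:3][O-:9].CC(=O)[C:7](C)=[CH2:8]>>CC(=O)[C@@:7]1(C)[C:1](Br)=[N:3][O:9][CH2:8]1`, how high is the barrier of this step, and how far does that number differ from level to level?

The ring in which the bonds change holds five atoms at the saddle point: C1, N3 and O9 of `[O-:9][N+:3]#[C:1]Br`, and C7 and C8 of `[CH2:8]=[C:7](C)C(C)=O`. In the first molecule, C1 carries the bromine and is triply bound to N3, and N3 carries O9. In the alkene, C7 bears a methyl group and an acetyl group, and C8 is the methylene end. Two bonds form, C1-C7 and O9-C8. C7-C8 drops to a single bond. C1-N3 is drawn triple on the left and double on the right. The right side is `CC(=O)[C@:7]1(C)[CH2:8][O:9][N:3]=[C:1]1Br`, with the bromine on C1 and with the methyl and acetyl groups on C7. The step drawn here, read from left to right, is a 1,3-dipolar cycloaddition of a nitrile oxide to an alkene. At the saddle point the carbonyl group on C7 is s-cis: its oxygen lies on the same side of its bond to C7 as the double bond C7-C8.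

The saddle point and the minima on both sides were optimised at B3LYP-D3(BJ)/def2-SVP, and every other level in this answer is a single point on those geometries. What does going to each other level do to the barrier? How high is the barrier at each level? What reaction energy does each level give?

The level is B3LYP-D3(BJ)/def2-SVP in the gas phase, the energies are given in electronic energy and a barrier is counted from the separated molecules, unless something else is named. The first two levels to take share one functional and differ in basis set. From B3LYP-D3(BJ)/def2-SVP to B3LYP/6-31G(d)//B3LYP-D3(BJ)/def2-SVP the barrier, counted from the separated molecules, rises by 6.2 kcal/mol (this shift includes the effect of dropping the dispersion correction); both barriers are in electronic energy in the gas phase. Next, from B3LYP-D3(BJ)/def2-SVP to B3LYP/def2-SVP//B3LYP-D3(BJ)/def2-SVP the barrier, counted from the separated molecules, rises by 8.4 kcal/mol; both barriers are in electronic energy in the gas phase. The remaining three levels share one basis set and differ in functional. From B3LYP-D3(BJ)/def2-SVP to M06-2X/def2-TZVP//B3LYP-D3(BJ)/def2-SVP the barrier, counted from the separated molecules, rises by 8.9 kcal/mol; both barriers are in electronic energy in the gas phase. Then, from B3LYP-D3(BJ)/def2-SVP to ωB97M-V/def2-TZVP//B3LYP-D3(BJ)/def2-SVP the barrier, counted from the separated molecules, rises by 5.3 kcal/mol; both barriers are in electronic energy in the gas phase. Finally, from B3LYP-D3(BJ)/def2-SVP to ωB97X-D/def2-TZVP//B3LYP-D3(BJ)/def2-SVP the barrier, counted from the separated molecules, rises by 7.5 kcal/mol; both barriers are in electronic energy in the gas phase.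

The barriers themselves come in the same order. Level after level on the same structures (the saddle point and the minima on both sides, from B3LYP-D3(BJ)/def2-SVP), the barrier in electronic energy above the separated molecules in the gas phase reads 6.8 kcal/mol at B3LYP-D3(BJ)/def2-SVP, 13.0 kcal/mol at B3LYP/6-31G(d), 15.2 kcal/mol at B3LYP/def2-SVP, 15.7 kcal/mol at M06-2X/def2-TZVP, 12.1 kcal/mol at ωB97M-V/def2-TZVP and 14.3 kcal/mol at ωB97X-D/def2-TZVP.

Now the reaction energies, beginning at the level of the geometries. The calculation gives a reaction energy of -47.2 kcal/mol between the separate, relaxed molecules of the two sides, in electronic energy at B3LYP-D3(BJ)/def2-SVP in the gas phase. The pair of levels that share one functional give a reaction energy of -43.6 kcal/mol between the separate, relaxed molecules of the two sides, in electronic energy at B3LYP/6-31G(d)//B3LYP-D3(BJ)/def2-SVP in the gas phase and a reaction energy of -38.7 kcal/mol between the separate, relaxed molecules of the two sides, in electronic energy at B3LYP/def2-SVP//B3LYP-D3(BJ)/def2-SVP in the gas phase. The three levels that share one basis set begin with a reaction energy of -50.4 kcal/mol between the separate, relaxed molecules of the two sides, in electronic energy at M06-2X/def2-TZVP//B3LYP-D3(BJ)/def2-SVP in the gas phase. They continue with a reaction energy of -54.3 kcal/mol between the separate, relaxed molecules of the two sides, in electronic energy at ωB97M-V/def2-TZVP//B3LYP-D3(BJ)/def2-SVP in the gas phase and a reaction energy of -48.7 kcal/mol between the separate, relaxed molecules of the two sides, in electronic energy at ωB97X-D/def2-TZVP//B3LYP-D3(BJ)/def2-SVP in the gas phase.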